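Look at the two molecules as drawn. In `COC(=O)O[C:9]1=[CH:2]CCCC1`, a six-membered ring, C9 carries the methyl carbonate group through an oxygen, and C2, its partner across the double bond, carries one hydrogen. In `[CH:1]#[N+:8][NH-:5]`, C1 carries one hydrogen, N5 carries one hydrogen and a formal negative charge, and N8 between them has a formal positive charge. The step as drawn is `[CH:1]#[N+:8][NH-:5].COC(=O)O[C:9]1=[CH:2]CCCC1>>COC(=O)O[C@:9]12CCCC[C@H:2]1[CH:1]=[N:8][NH:5]2`. As drawn, from left to right, this step is a 1,3-dipolar cycloaddition of a nitrile imine to an alkene.

Which bonds must change? C1-C2 forms and N5-C9 forms, so a ring of five atoms closes onto the six-membered ring. C2-C9 drops to a single bond, and C1-N8 drops from a triple to a double bond.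

What could you say from the structures alone? The forecaster reasoned that a nitrile imine should be a strongly reactive dipole of high energy. It argued that an electron-rich alkene should take it up readily. The forecaster reasoned that the trisubstituted ring alkene and the quaternary centre forming at C9 should push the barrier up somewhat. And the whole step? The forecaster reasoned that trading the carbon-nitrogen triple bond and the carbon-carbon double bond for two new sigma bonds should pay strongly. It argued that quenching the charge-separated dipole should add to that. It expected the lost conjugation of the oxygen lone pair and the quaternary carbon to give a part of this back.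

So how high is the barrier? Before any number, fix the convention: unless something else is named, an energy here is an electronic energy at ωB97M-V/def2-TZVP on geometries from B3LYP-D3(BJ)/def2-SVP in the gas phase and a barrier is counted from the separated molecules. The calculation gives a barrier that comes to 10.8 kcal/mol in electronic energy above the separated molecules at ωB97M-V/def2-TZVP//B3LYP-D3(BJ)/def2-SVP in the gas phase. The blind forecast of 11.0 kcal/mol for the barrier in electronic energy above the separated molecules at ωB97M-V/def2-TZVP//B3LYP-D3(BJ)/def2-SVP in the gas phase turned out 0.2 kcal/mol too high, which counts as a hit.

But where do you start counting? Two molecules can also meet in a complex on their way in. Start the count at that minimum and you get a barrier that comes to 16.3 kcal/mol in electronic energy above the complex of the two partners at ωB97M-V/def2-TZVP//B3LYP-D3(BJ)/def2-SVP in the gas phase. Counted from the complex of the two partners the barrier in electronic energy at B3LYP-D3(BJ)/def2-SVP in the gas phase is 8.1 kcal/mol higher than counted from the separated molecules. One caution: in a basis of this size each partner borrows the other's basis functions once the two are close, which lowers the complex and the transition state by a few kcal/mol against the separated molecules (basis-set superposition).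

What if you keep the structures and change the method? On the geometries optimised at B3LYP-D3(BJ)/def2-SVP, the saddle point's and those of the minima on both sides, the barrier in electronic energy above the separated molecules in the gas phase comes to 7.4 kcal/mol at B3LYP-D3(BJ)/def2-SVP, 9.7 kcal/mol at M06-2X/6-311+G(d,p), 9.5 kcal/mol at PBE0-D3(BJ)/def2-TZVP, 10.4 kcal/mol at ωB97X-D/def2-SVP and 10.8 kcal/mol at ωB97M-V/def2-TZVP. Take the shifts in turn. Next, going from B3LYP-D3(BJ)/def2-SVP to M06-2X/6-311+G(d,p)//B3LYP-D3(BJ)/def2-SVP, in electronic energy in the gas phase, raises the barrier, counted from the separated molecules, by 2.3 kcal/mol. Then, going from B3LYP-D3(BJ)/def2-SVP to PBE0-D3(BJ)/def2-TZVP//B3LYP-D3(BJ)/def2-SVP, in electronic energy in the gas phase, raises the barrier, counted from the separated molecules, by 2.1 kcal/mol. Finally, going from B3LYP-D3(BJ)/def2-SVP to ωB97X-D/def2-SVP//B3LYP-D3(BJ)/def2-SVP, in electronic energy in the gas phase, raises the barrier, counted from the separated molecules, by 3.0 kcal/mol.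

Where does the step lead? The path has a reaction energy that comes to -67.4 kcal/mol in electronic energy between the minima at the two ends of the path at ωB97M-V/def2-TZVP//B3LYP-D3(BJ)/def2-SVP in the gas phase. The same path shows a reaction energy that comes to -59.1 kcal/mol in electronic energy between the minima at the two ends of the path at B3LYP-D3(BJ)/def2-SVP in the gas phase. The step also has a reaction energy that comes to -74.7 kcal/mol in electronic energy between the separate, relaxed molecules of the two sides at ωB97M-V/def2-TZVP//B3LYP-D3(BJ)/def2-SVP in the gas phase. The blind forecast of -50.0 kcal/mol for the reaction energy in electronic energy between the separate, relaxed molecules of the two sides at ωB97M-V/def2-TZVP//B3LYP-D3(BJ)/def2-SVP in the gas phase turned out 24.7 kcal/mol too high.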